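`CO[C:4](=O)[C@@:9]1(C)[CH:7]=[CH:1][CH:8]=[C:6]1OC(C)C`

A student asks: what does the group on C6 do to the barrier of this shift around the ring?

Let us begin with the drawing and leave the energies aside for a moment. The isopropoxy member runs `CO[C:4](=O)[C@@:9]1(C)[CH:7]=[CH:1][CH:8]=[C:6]1OC(C)C>>CO[C:4](=O)[C@@H:7]1[C:9](C)=[C:6](OC(C)C)[CH:8]=[CH:1]1`, and the trifluoromethoxy member starts from `CO[C:4](=O)[C@@:9]1(C)[CH:7]=[CH:1][CH:8]=[C:6]1OC(F)(F)F`. The ring has five carbons: C9, C7, C1, C8 and C6. C9 is the quaternary carbon, and it carries the methyl group and the ester group, whose carbon is C4. Its two ring neighbours are C7, which bears one hydrogen, and C6, which bears the oxygen of the varied group.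

Compare the two sides of the arrow. C4 sits on C9 at the left and on C7 at the right. C4-C7 forms and C4-C9 breaks, and the methyl group stays on C9. C9-C6 and C1-C8 rise to double bonds, and C7-C1 and C6-C8 drop to single bonds. The members differ in one group only, the isopropoxy group in one and the trifluoromethoxy group in the other. That group sits on C6, next to C9, the atom that loses C4.

From these structures alone, what should happen? The forecaster reasoned that the ester carbon was electron-poor and that the ring would act as the donor toward it. The forecaster argued that any group enriching the diene, C7 above all, should lower the barrier. It reasoned that an isopropoxy oxygen would pass density along the diene to C7. A trifluoromethoxy group would donate far more weakly and should drain density from the diene. The forecaster concluded that the isopropoxy member would have the lower barrier, by a moderate margin.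

Now the energies. What follows is electronic energy at ωB97M-V/def2-TZVP on geometries from B3LYP-D3(BJ)/def2-SVP in the gas phase, with each barrier counted from the reactant at its lowest located minimum, wherever nothing else is named. The blind forecast that the isopropoxy member would have the lower barrier does not hold: the barrier in electronic energy above the reactant at its lowest located minimum at ωB97M-V/def2-TZVP//B3LYP-D3(BJ)/def2-SVP in the gas phase for the isopropoxy member, 32.4 kcal/mol, is higher than that for the trifluoromethoxy member, 30.4 kcal/mol. As for the margin, the blind forecast of 3.0 kcal/mol for the gap by which the isopropoxy member would lie below the other, both barriers taken in electronic energy above the reactant at its lowest located minimum at ωB97M-V/def2-TZVP//B3LYP-D3(BJ)/def2-SVP in the gas phase, came out 5.0 kcal/mol too large. The barrier in electronic energy above the reactant at its lowest located minimum at ωB97M-V/def2-TZVP//B3LYP-D3(BJ)/def2-SVP in the gas phase of the trifluoromethoxy member lies 2.0 kcal/mol below that of the isopropoxy member.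

Next comes the transition state of each member, one bond at a time. The bond orders are of Wiberg's kind, in the IAO basis, at B3LYP-D3(BJ)/def2-SVP. The group stands on C6, next to C9. The bond to ask about next is C4-C9, the bond that breaks at C9. C4-C9 at the transition state of the isopropoxy member, 1.82 Å, is shorter than that bond at the transition state of the trifluoromethoxy member, 1.89 Å. In terms of bond order, the share of its change in bond order that C4-C9 has made at the transition state of the trifluoromethoxy member, 54%, is larger than that at the transition state of the isopropoxy member, 48%.

Then comes C4-C7, the bond that forms at the other neighbour of C9. C4-C7 at the transition state of the isopropoxy member, 1.80 Å, is shorter than that bond at the transition state of the trifluoromethoxy member, 1.89 Å. On the bond-order side, the share of its change in bond order that C4-C7 has made at the transition state of the trifluoromethoxy member, 44%, is smaller than that at the transition state of the isopropoxy member, 52%.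

Now set the two bonds of one member beside each other. C4-C7 at the transition state of the isopropoxy member, 1.80 Å, and C4-C9, 1.82 Å, are about the same, and C4-C7 and C4-C9 are about equally far along at the transition state of the isopropoxy member. In the other member, C4-C7 at the transition state of the trifluoromethoxy member, 1.89 Å, and C4-C9, 1.89 Å, are about the same. As for the place of the saddle point along the path, the transition state is central in both members.

Where does the path end? C4 sits on C7 in the product, and C9-C6 is drawn as a double bond there. The reaction energy in electronic energy between the reactant and the product, each at its lowest located minimum at ωB97M-V/def2-TZVP//B3LYP-D3(BJ)/def2-SVP in the gas phase for the trifluoromethoxy member, -3.1 kcal/mol, is lower than that for the isopropoxy member, -0.2 kcal/mol.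

Does the C4-C9 distance at the transition state go along with the barrier in this pair?

In this pair the lower barrier in electronic energy above the reactant at its lowest located minimum at ωB97M-V/def2-TZVP//B3LYP-D3(BJ)/def2-SVP in the gas phase goes with the longer C4-C9 distance at the transition state.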